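What can be read off the drawings alone? In `[H]/N=[CH:9]/C` the carbon C9 is doubly bonded to an imine nitrogen and bears a methyl group and the hydrogen H9. In `C=[C:4](C)[NH2:6]` the carbon C4 bears a methyl group, a terminal methylene group through a double bond, and the amino nitrogen N6. The products are `[H]/N=[C:9](/C)[C:4](=C)C` and `[NH3:6]`. Two bonds form, C4-C9 and N6-H9, and two bonds break, C9-H9 and C4-N6. The four reacting atoms make a ring of four atoms at the transition state.

What would one guess without a computer? The forecaster reasoned that a four-centre exchange between neutral, closed-shell molecules would force poor orbital overlap, so it expected a very high barrier. It thought that the methyl and methylene groups would help only weakly. The forecaster argued that the imine nitrogen lone pair could steady positive character at C9, and that the amino group should leave reasonably once it has taken up H9. For the hydrogen, the forecaster expected C9-H9 to be substantially stretched at the saddle point, while it expected N6-H9 to be rather long still. It reasoned that a carbon-hydrogen bond would give up bond order quickly on stretching, so it expected C9-H9 to be further along than N6-H9.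

The RGD1 data set reports no path followed from this saddle point at a DFT level; it assigned the saddle point to this reaction with a trained classifier. The saddle point and the energies are the set's: electronic energies at B3LYP-D3/TZVP in the gas phase, each side as the set optimised it, each molecule on its own. Ours, at B3LYP-D3(BJ)/def2-SVP on the set's geometries, are the bond orders (Wiberg, IAO basis) and the IAO charges.

Where does H9 sit at the saddle point? The optimised structure has C9-H9 at 2.10 Å at the transition state and N6-H9 at 1.05 Å. On the breaking side of the hydrogen: the forecast of 1.40 Å for C9-H9 is 0.70 Å shorter than the calculated value. The forecast of 1.30 Å for N6-H9 is 0.25 Å longer than the calculated value. How far has each of these two bonds come? In terms of bond order, C9-H9 has made 90% of its change in bond order, and N6-H9 has made 80% of its change in bond order. Turning to this pair of bonds, the blind forecast that C9-H9 would be further along than N6-H9 at the transition state has the numbers leaning in its favour: the bond orders put C9-H9 ahead, though the lead is not wide enough on every measure for a firm call.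

What of the two bonds at C4? The same structure shows C4-C9 at 2.43 Å at the transition state and C4-N6 at 1.50 Å. Their shares: C4-C9 has made 23% of its change in bond order, and C4-N6 has made 22% of its change in bond order. How do the two bonds to H9 stand beside the two bonds at C4? At the transition state, C4-C9 is less advanced than C9-H9, and N6-H9 is further along than C4-N6 at the transition state. Over all four, the four forming and breaking bonds have made 54% of their change in bond order on average at the transition state, and the saddle point is central.

How high is the climb? The calculation finds a barrier of 75.6 kcal/mol above the separate reactants. Against that height, the blind forecast of 62.0 kcal/mol for the barrier lies 13.6 kcal/mol under the calculated value. How do the two sides compare? The products stand at a reaction energy of -6.7 kcal/mol. For the way back the computed figure is a reverse barrier of 82.3 kcal/mol above the separate products.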